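Which number is "the barrier" when one saddle point is quoted with several?

Take a concrete step and read it from the drawing: `Fc1ccc([C:2](=[CH2:6])/[CH:8]=[CH:9]\[CH:10]=[CH:11]/[CH3:1])cc1>>Fc1ccc(/[C:2]([CH3:6])=[CH:8]/[CH:9]=[CH:10]\[CH:11]=[CH2:1])cc1`. C2 carries the fluorophenyl ring and, on the left side, the methylene end C6. Next to C2 stands C8, the start of an open chain running through C9 and C10 to C11, and C11 carries the methyl carbon C1. On the left, H1 sits on C1; on the right, it sits on C6. So the H1-C1 bond breaks and the H1-C6 bond forms. Along the chain the double bonds change places: C2-C6 drops to a single bond, C8-C2 rises to a double bond, C9-C8 drops to a single bond, C10-C9 rises to a double bond, C11-C10 drops to a single bond, and C1-C11 rises to a double bond.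

The step drawn here, read from left to right, is a [1,7]-sigmatropic hydrogen shift.

How high does this saddle point stand above the reactant? In which kind of energy is that height counted? How far does the figure move with the kind of energy, with the level and with the medium?

Energies are given in electronic energy at ωB97M-V/def2-TZVP//B3LYP-D3(BJ)/def2-SVP in the gas phase, unless something else is named, and a barrier is counted from the reactant at its lowest located minimum. On that footing, the calculation gives a barrier in electronic energy above the reactant at its lowest located minimum at ωB97M-V/def2-TZVP//B3LYP-D3(BJ)/def2-SVP in the gas phase that comes to 25.4 kcal/mol.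

Now bring in the vibrational terms, one at a time. Zero-point energy enters next, and the saddle point then has a barrier in electronic energy with zero-point energy above the reactant at its lowest located minimum at ωB97M-V/def2-TZVP//B3LYP-D3(BJ)/def2-SVP in the gas phase that comes to 23.1 kcal/mol. Enthalpy comes with a barrier in enthalpy above the reactant at its lowest located minimum at ωB97M-V/def2-TZVP//B3LYP-D3(BJ)/def2-SVP in the gas phase that comes to 22.1 kcal/mol. Free energy in the harmonic treatment stands at a barrier in free energy (harmonic, 1 atm) above the reactant at its lowest located minimum at ωB97M-V/def2-TZVP//B3LYP-D3(BJ)/def2-SVP in the gas phase that comes to 25.0 kcal/mol.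

The treatment of low modes after Grimme gives each vibration an entropy between that of a harmonic oscillator and that of a free rotor, nearer the rotor the softer the vibration, while zero-point energy and enthalpy stay harmonic. That treatment yields a barrier in free energy (low modes after Grimme, 1 atm) above the reactant at its lowest located minimum at ωB97M-V/def2-TZVP//B3LYP-D3(BJ)/def2-SVP in the gas phase that comes to 24.5 kcal/mol.

The standard state remains, and the harmonic treatment there has a barrier in free energy (harmonic, 1 M) above the reactant at its lowest located minimum at ωB97M-V/def2-TZVP//B3LYP-D3(BJ)/def2-SVP in the gas phase that comes to 25.0 kcal/mol. The low-mode treatment in that standard state has a barrier in free energy (low modes after Grimme, 1 M) above the reactant at its lowest located minimum at ωB97M-V/def2-TZVP//B3LYP-D3(BJ)/def2-SVP in the gas phase that comes to 24.5 kcal/mol.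

Now hold the geometries and change the level. With the saddle point and the minima on both sides kept as optimised at B3LYP-D3(BJ)/def2-SVP, the barrier in electronic energy above the reactant at its lowest located minimum in the gas phase comes to 18.7 kcal/mol at B3LYP-D3(BJ)/def2-SVP, 20.9 kcal/mol at B3LYP-D3(BJ)/def2-TZVP, 23.5 kcal/mol at M06-2X/def2-TZVP and 25.4 kcal/mol at ωB97M-V/def2-TZVP. Set against the geometry's own level, going from B3LYP-D3(BJ)/def2-SVP to B3LYP-D3(BJ)/def2-TZVP//B3LYP-D3(BJ)/def2-SVP, in electronic energy in the gas phase, raises the barrier, counted from the reactant at its lowest located minimum, by 2.2 kcal/mol. Likewise, going from B3LYP-D3(BJ)/def2-SVP to M06-2X/def2-TZVP//B3LYP-D3(BJ)/def2-SVP, in electronic energy in the gas phase, raises the barrier, counted from the reactant at its lowest located minimum, by 4.8 kcal/mol.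

The medium is the last question. For one solvent, going from the gas phase to a conductor-like polarizable continuum model of acetonitrile at B3LYP-D3(BJ)/def2-SVP, in electronic energy, moves the barrier, counted from the reactant at its lowest located minimum, by 0.2 kcal/mol, which counts as about the same. With its second model, going from the gas phase to the SMD (solvation model based on density) continuum model of acetonitrile at B3LYP-D3(BJ)/def2-SVP, in electronic energy, moves the barrier, counted from the reactant at its lowest located minimum, by 0.2 kcal/mol, which counts as about the same. For the other solvent, going from the gas phase to a conductor-like polarizable continuum model of toluene at B3LYP-D3(BJ)/def2-SVP, in electronic energy, moves the barrier, counted from the reactant at its lowest located minimum, by 0.1 kcal/mol, which counts as about the same. With its second model, going from the gas phase to the SMD (solvation model based on density) continuum model of toluene at B3LYP-D3(BJ)/def2-SVP, in electronic energy, moves the barrier, counted from the reactant at its lowest located minimum, by 0.3 kcal/mol, which counts as about the same.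

Where does the step lead? The path has a reaction energy of 0.4 kcal/mol in electronic energy between the minima at the two ends of the path at B3LYP-D3(BJ)/def2-SVP in the gas phase. It also has a reaction energy of 1.4 kcal/mol in electronic energy between the minima at the two ends of the path at ωB97M-V/def2-TZVP//B3LYP-D3(BJ)/def2-SVP in the gas phase.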